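`C=CC[N+:9](=[CH2:2])[O-:1].CC(=O)N[CH:8]=[CH2:3]`

Let us start with the bonds. C2-C8 forms and O1-C3 forms, and these are the two new bonds of the step. Each of them joins one molecule to the other. To fix names, partner A is `C=CC[N+:9](=[CH2:2])[O-:1]`, which bears O1, C2 and N9, and partner B is `[CH2:3]=[CH:8]NC(C)=O`, which bears C3 and C8. In partner A the oxygen O1 carries the formal negative charge and N9 the positive one, N9 is drawn with a double bond to the methylene carbon C2, and an allyl group hangs on N9. In partner B the acetamido nitrogen is attached to C8, while C3 is the unsubstituted methylene end of the alkene. The product `C=CCN1C[C@H](NC(C)=O)CO1` is a five-membered ring, with the amide nitrogen still on its carbon.

In the drawings C2-N9 drops to a single bond, and C8-C3 drops to a single bond as well. What remains open is how these four changes are spread over the path. Does one new bond run away from the other? Where between the two ends does the saddle point lie?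

We go to the endo transition state and look at the distances. The optimised structure has C2-C8 at 2.13 Å and O1-C3 at 2.06 Å at the transition state. For scale, the finished ring shows C2-C8 measuring 1.55 Å at the product end of the path and O1-C3 measuring 1.44 Å.

Lengths of a carbon-carbon and a carbon-oxygen contact are awkward to set side by side, and bond orders serve us here; the bond orders are of Wiberg's kind, in the IAO basis and the charges are IAO charges. In those terms the bond order of C2-C8 at the transition state, 0.43, and that of O1-C3, 0.40, are about the same. Scaled to what each bond has to become, C2-C8 has covered 45% of the way to its product bond order at the transition state, and O1-C3 has covered 42% of the way to its product bond order. The calculation's verdict on the pair is that at the transition state, C2-C8 and O1-C3 are about equally far along. The old double bonds are on the move too: we find C2-N9 with a bond order of 1.33 at the transition state and C8-C3 with a bond order of 1.44. As for the location and the profile, the transition state is central, and the path has a single stage.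

Which partner hands electrons to the other? The fragment charges come out as a net charge of -0.01 e on partner A at the transition state and a net charge of 0.01 e on partner B at the transition state.

Now the energies, and a convention before them: what follows is electronic energy at B3LYP-D3(BJ)/def2-SVP in the gas phase wherever nothing else is named, with each barrier counted from the complex of the two partners. What does it cost to bend each partner into its shape at the saddle point? Here the electronic distortion energy of partner A at B3LYP-D3(BJ)/def2-SVP in the gas phase, 17.5 kcal/mol, is larger than that of partner B, 12.7 kcal/mol. Against that cost stands an electronic interaction energy of -19.6 kcal/mol between the two distorted partners at the transition state at B3LYP-D3(BJ)/def2-SVP in the gas phase. How high is the climb, then? The computed answer is a 26.4 kcal/mol barrier in electronic energy above the complex of the two partners at B3LYP-D3(BJ)/def2-SVP in the gas phase. And where does the step end? The ring closure finishes with a reaction energy of -8.5 kcal/mol in electronic energy between the minima at the two ends of the path at B3LYP-D3(BJ)/def2-SVP in the gas phase.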